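Let me look at what is drawn. The tert-butyl member is `CC(C)(C)[C:1]#[N+:2][CH2-:6].C[CH:3]=[O:7]>>CC(C)(C)[C:1]1=[N:2][CH2:6][O:7][C@H:3]1C`. The hydrogen member is `[CH:1]#[N+:2][CH2-:6].C[CH:3]=[O:7]>>C[C@H:3]1[CH:1]=[N:2][CH2:6][O:7]1`. The tert-butyl group sits directly on C1. Its inner carbon is bonded to C1 and to three methyl groups. In the hydrogen member, C1 carries a hydrogen in that place. Everything else is the same in both drawings.

I fix the atoms now. C1 is triply bonded to N2. N2 carries the formal plus charge, and C6 is the methylene end with the formal minus charge. The partner in both members is `C[CH:3]=[O:7]`. Its carbonyl carbon is C3, which also carries a methyl group and a hydrogen, and its oxygen is O7.

Now the bonds. Two bonds form: C1-C3 and C6-O7. C3-O7 drops to a single bond. In the product, a double bond joins C1 and N2, and C6 stands between N2 and O7. The drawn product holds a ring of five atoms. The varied group therefore stands on an atom that gains a bond.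

That leaves three questions. What does the tert-butyl group do to the barrier? What do the forming bonds look like at each transition state? Where does each step end?

I need an energy for the opening question, and I fix the convention: barriers are counted from the separated molecules; unless something else is named they are given in electronic energy, in the gas phase, at ωB97M-V/def2-TZVP//B3LYP-D3(BJ)/def2-SVP. In the calculation, from the hydrogen member to the tert-butyl member the barrier in electronic energy above the separated molecules at ωB97M-V/def2-TZVP//B3LYP-D3(BJ)/def2-SVP in the gas phase goes down by 2.1 kcal/mol, from 2.6 kcal/mol to 0.5 kcal/mol.

Next, the transition states. I start with C1-C3, the bond at the carbon that carries the group. Then I go to C6-O7, at the other end of the new ring. To speak of progress I need a scale, and here the bond orders are of Wiberg's kind, in the IAO basis, at B3LYP-D3(BJ)/def2-SVP. Where do the saddle points stand on the path? The calculation places them clearly: the transition state is early in both members.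

Now the tert-butyl member alone. Which of its two new bonds has come further? In its optimised structure, C1-C3 is further along than C6-O7 at the transition state of the tert-butyl member.

I set the two members side by side, bond by bond, and then look at how evenly the bonds change. Computed for this pair, the two members are about the same in the mean share of their change in bond order that the two forming bonds have made, the share of its change in bond order that C1-C3 has made, the share of its change in bond order that C6-O7 has made and the synchronicity, all at the transition state.

Now the third question, the end of the step. For the two ring products, the reaction energy in electronic energy between the separate, relaxed molecules of the two sides at ωB97M-V/def2-TZVP//B3LYP-D3(BJ)/def2-SVP in the gas phase for the hydrogen member, -60.6 kcal/mol, and that for the tert-butyl member, -61.4 kcal/mol, are about the same.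

One comparison of the two barriers remains. Set side by side once more, the barrier in electronic energy above the separated molecules at B3LYP-D3(BJ)/def2-SVP in the gas phase for the hydrogen member, 1.3 kcal/mol, is higher than that for the tert-butyl member, -1.1 kcal/mol.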